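In `COc1ccc([C-:1]([CH:5]=[CH2:6])[N+:3]#[C:4]C)cc1>>COc1ccc([C:1]2=[CH:5][CH2:6][C:4](C)=[N:3]2)cc1` the bond to be made is C4-C6, and no bond is broken. As drawn, from left to right, this step is a 1,5-electrocyclisation of a C-vinyl nitrile ylide. In the reactant, C1 carries the formal negative charge and its neighbour N3 the formal positive charge. C1 also bears a para-methoxyphenyl group and a vinyl group, in which C5 has one hydrogen and C6 is the methylene end. N3 is triply bonded to C4, and C4 has a methyl group. The new bond joins the methylene end C6 to C4. As drawn, C4-N3 drops from a triple to a double bond, C5-C6 drops to a single bond, and C1-C5 rises to a double bond. The product is a neutral five-membered ring made up of C1, N3, C4, C6 and C5. In this ring C6 is a methylene group between C4 and C5, C4 bears the methyl group and a double bond to N3, and C1 bears the para-methoxyphenyl group and a double bond to C5. The two barriers are taken from the reactant at its lowest located minimum; one level serves throughout, B3LYP-D3(BJ)/def2-SVP in the gas phase, for geometries and harmonic frequencies too; in this class one molecule passes through the saddle point. At absolute zero the vibrations still hold energy, the zero-point energy; its change up to the saddle point corrects the electronic barrier. This step has an electronic barrier of 11.3 kcal/mol; with zero-point energy it stands at 10.8 kcal/mol: a correction of -0.5 kcal/mol. Counted over 73 of the class's steps, the correction has a median of -0.5 kcal/mol; the middle four fifths reach from -0.6 kcal/mol to -0.3 kcal/mol; the step told here lies inside that range. An estimate for a further step of the class: its electronic barrier with 0.5 kcal/mol taken off, give or take 0.2 kcal/mol; at least four counted steps in five bear that out. Applied here the rule yields 10.8 kcal/mol, the calculation 10.8 kcal/mol; that leaves 0.0 kcal/mol, which is inside the margin.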